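Look at the step `C/[C:9](N)=[CH:1]\[CH2:5][OH:2]>>C[C:9](N)([OH:2])[CH:1]=[CH2:5]` and start with the bonds. C9-O2 has to form and C5-O2 has to break. What else has to change? In the drawing C9-C1 is a double bond; it drops to a single bond, while C5-C1 rises to a double bond. So the hydroxyl group moves from C5 to C9, the carbon that carries the methyl and the amino group. At the saddle point the reacting atoms C9, C1, C5 and O2 form a ring of four atoms.

The saddle point and the minima on both sides were optimised at B3LYP-D3(BJ)/def2-SVP. Every other level you meet today is a single point on those geometries. So what are you asking? How high is the barrier? What is the reaction energy? And how far does each number differ from level to level?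

Before any number, note that energies are given in electronic energy at B3LYP-D3(BJ)/def2-SVP in the gas phase, unless something else is named, and a barrier is counted from the minimum at the reactant end of the path. Start at the geometry's own level: how high is the saddle point? The calculation gives a 57.3 kcal/mol barrier in electronic energy above the minimum at the reactant end of the path at B3LYP-D3(BJ)/def2-SVP in the gas phase. And the whole step, from reactant to product? It comes with a reaction energy of -1.8 kcal/mol in electronic energy between the minima at the two ends of the path at B3LYP-D3(BJ)/def2-SVP in the gas phase.

Now turn to the next level. What becomes of the barrier there? The saddle point now carries a 60.6 kcal/mol barrier in electronic energy above the minimum at the reactant end of the path at M06-2X/def2-TZVP//B3LYP-D3(BJ)/def2-SVP in the gas phase. For the whole step you get a reaction energy of -2.9 kcal/mol in electronic energy between the minima at the two ends of the path at M06-2X/def2-TZVP//B3LYP-D3(BJ)/def2-SVP in the gas phase. And the shift? Going from B3LYP-D3(BJ)/def2-SVP to M06-2X/def2-TZVP//B3LYP-D3(BJ)/def2-SVP, in electronic energy in the gas phase, raises the barrier, counted from the minimum at the reactant end of the path, by 3.3 kcal/mol.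

Last comes the remaining level, again a single point on those geometries. Which barrier do you read there? The saddle point carries a 56.2 kcal/mol barrier in electronic energy above the minimum at the reactant end of the path at ωB97M-V/def2-TZVP//B3LYP-D3(BJ)/def2-SVP in the gas phase. The whole step comes with a reaction energy of -3.6 kcal/mol in electronic energy between the minima at the two ends of the path at ωB97M-V/def2-TZVP//B3LYP-D3(BJ)/def2-SVP in the gas phase. And the shift this time? Going from B3LYP-D3(BJ)/def2-SVP to ωB97M-V/def2-TZVP//B3LYP-D3(BJ)/def2-SVP, in electronic energy in the gas phase, lowers the barrier, counted from the minimum at the reactant end of the path, by 1.1 kcal/mol.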